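What does the step `C[C:4]1(C)[C:6](=O)[CH:8]=[C:9]1c1ncco1>>C[C:4](C)=[C:9](c1ncco1)[CH:8]=[C:6]=O` do to its bonds, what does its transition state look like, and how high is its barrier?

C6-C4 has to break, and it is the one bond drawn as breaking; no bond forms between atoms that were apart. Three other bonds change as drawn: C6-C8 rises to a double bond, C9-C4 rises to a double bond, and C8-C9 drops to a single bond. The oxygen stays on C6 throughout, so C6 ends with double bonds on both sides, one to C8 and one to that oxygen. The four-membered ring of the reactant contains C4, C6, C8 and C9. Two methyl groups are attached to C4, and C8 carries one hydrogen. The oxazole ring is attached to C9 through its carbon between nitrogen and oxygen. In the product, C4 with its two methyl groups is doubly bonded to C9, which keeps the oxazole ring.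

The step drawn here, read from left to right, is an electrocyclic ring opening of a cyclobutenone to a vinylketene.

What separates C6 from C4 at the transition state? This saddle point has a single imaginary frequency of 510i cm-1. The optimised structures show a C6-C4 distance of 1.57 Å at the reactant end of the path and a C6-C4 distance of 2.12 Å at the transition state.

How far have the bonds moved by then? The charges are IAO charges and the bond orders are of Wiberg's kind, in the IAO basis, at B3LYP-D3(BJ)/def2-SVP. The calculation assigns a bond order of 0.39 for C6-C4 at the transition state, and C6-C4 has covered 59% of the way to its product bond order. The other three bonds carry a bond order of 1.36 for C6-C8, a bond order of 1.26 for C9-C4 and a bond order of 1.33 for C8-C9.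

Does either end of the breaking bond take up charge on the way? The carbon bearing the oxygen shows a charge of 0.37 e on C6 at the reactant end of the path and a charge of 0.38 e on C6 at the transition state. The carbon bearing the two methyl groups shows a charge of 0.01 e on C4 at the reactant end of the path and a charge of -0.02 e on C4 at the transition state.

Does an intermediate interrupt the path, and where between reactant and product does the saddle point lie? The path has a single stage, and the transition state is central.

Now the energies. Energies are given in electronic energy at M06-2X/def2-TZVP//B3LYP-D3(BJ)/def2-SVP in the gas phase and a barrier is counted from the reactant at its lowest located minimum, unless something else is named. How high is the climb? The calculation gives a 31.0 kcal/mol barrier at M06-2X/def2-TZVP//B3LYP-D3(BJ)/def2-SVP in the gas phase, in electronic energy, above the reactant at its lowest located minimum.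

Where does the step end? It closes with a reaction energy of -0.5 kcal/mol at M06-2X/def2-TZVP//B3LYP-D3(BJ)/def2-SVP in the gas phase, in electronic energy, between the reactant and the product, each at its lowest located minimum.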